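The question is how high the barrier of this step is, and what that height means in each kind of energy. The reaction as drawn is `CC(C)/[CH:3]=[S+:8]/[O-:9].Fc1ccccc1[C:1]#[CH:5]>>CC(C)[C@H:3]1[S:8][O:9][C:1](c2ccccc2F)=[CH:5]1`. An isopropyl group and a hydrogen sit on C3, which is double-bonded to S8, and S8 carries O9; S8 bears a formal positive charge and O9 a formal negative one. On the alkyne, C1 carries a fluorophenyl group with its fluorine ortho to the triple bond, and C5 carries only hydrogen. Two bonds form, C3-C5 and O9-C1, and a ring of five atoms closes. C3-S8 drops to a single bond, and C5-C1 drops to a double bond. The step drawn here, read from left to right, is a 1,3-dipolar cycloaddition of a sulfine (a thiocarbonyl oxide) to an alkyne.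

The forecaster reasoned that the isopropyl and fluorophenyl groups should push the barrier above that of a simple dipole with a small alkyne. It judged the sulfine a relatively weak dipole and the aryl alkyne not strongly activated. The forecaster reasoned that two new sigma bonds in place of two pi bonds should make the reaction exothermic. It expected the weak sulfur-oxygen single bond in the ring to temper that release.

What follows is electronic energy at ωB97M-V/def2-TZVP on geometries from B3LYP-D3(BJ)/def2-SVP in the gas phase wherever nothing else is named, with each barrier counted from the separated molecules. Starting from the electronic energy, the calculation gives a barrier in electronic energy above the separated molecules at ωB97M-V/def2-TZVP//B3LYP-D3(BJ)/def2-SVP in the gas phase that comes to 20.6 kcal/mol. The blind forecast of 22.0 kcal/mol for the barrier in electronic energy above the separated molecules at ωB97M-V/def2-TZVP//B3LYP-D3(BJ)/def2-SVP in the gas phase lies 1.4 kcal/mol over the calculated value and counts as a hit.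

Next comes a barrier in electronic energy with zero-point energy above the separated molecules at ωB97M-V/def2-TZVP//B3LYP-D3(BJ)/def2-SVP in the gas phase that comes to 21.3 kcal/mol. Going from electronic energy to electronic energy with zero-point energy at B3LYP-D3(BJ)/def2-SVP in the gas phase moves the barrier, counted from the separated molecules, by 0.6 kcal/mol, which counts as about the same. The enthalpy of activation is the enthalpy difference between the saddle point and the separated molecules, which includes vibrational energy and the pressure-volume term. The step then shows a barrier in enthalpy above the separated molecules at ωB97M-V/def2-TZVP//B3LYP-D3(BJ)/def2-SVP in the gas phase that comes to 21.1 kcal/mol. Going from electronic energy to enthalpy at B3LYP-D3(BJ)/def2-SVP in the gas phase moves the barrier, counted from the separated molecules, by 0.4 kcal/mol, which counts as about the same.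

The harmonic treatment yields a barrier in free energy (harmonic, 1 atm) above the separated molecules at ωB97M-V/def2-TZVP//B3LYP-D3(BJ)/def2-SVP in the gas phase that comes to 33.6 kcal/mol. Going from electronic energy to free energy (harmonic, 1 atm) at B3LYP-D3(BJ)/def2-SVP in the gas phase raises the barrier, counted from the separated molecules, by 12.9 kcal/mol. Treating the low modes after Grimme yields a barrier in free energy (low modes after Grimme, 1 atm) above the separated molecules at ωB97M-V/def2-TZVP//B3LYP-D3(BJ)/def2-SVP in the gas phase that comes to 35.1 kcal/mol. Going from electronic energy to free energy (low modes after Grimme, 1 atm) at B3LYP-D3(BJ)/def2-SVP in the gas phase raises the barrier, counted from the separated molecules, by 14.4 kcal/mol. For the molar standard state, the harmonic treatment gives a barrier in free energy (harmonic, 1 M) above the separated molecules at ωB97M-V/def2-TZVP//B3LYP-D3(BJ)/def2-SVP in the gas phase that comes to 31.7 kcal/mol. The same standard state with the Grimme treatment gives a barrier in free energy (low modes after Grimme, 1 M) above the separated molecules at ωB97M-V/def2-TZVP//B3LYP-D3(BJ)/def2-SVP in the gas phase that comes to 33.2 kcal/mol.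

The step leads on to its product. The calculation finds a reaction energy in electronic energy between the minima at the two ends of the path at ωB97M-V/def2-TZVP//B3LYP-D3(BJ)/def2-SVP in the gas phase that comes to -45.9 kcal/mol. The step also has a reaction energy in electronic energy between the minima at the two ends of the path at B3LYP-D3(BJ)/def2-SVP in the gas phase that comes to -54.9 kcal/mol. It further shows a reaction energy in electronic energy between the separate, relaxed molecules of the two sides at ωB97M-V/def2-TZVP//B3LYP-D3(BJ)/def2-SVP in the gas phase that comes to -54.6 kcal/mol. The blind forecast of -33.0 kcal/mol for the reaction energy in electronic energy between the separate, relaxed molecules of the two sides at ωB97M-V/def2-TZVP//B3LYP-D3(BJ)/def2-SVP in the gas phase lies 21.6 kcal/mol over the calculated value.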